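`CN(C)C(=O)[C:4]1=[CH:3][CH2:8][C:1](=O)[O:5][CH2:7]1`

A: The dimethylamide group sits on C4, and C4 carries a double bond to C3. Beside C4 stands the methylene carbon C7, which is bonded to the ring oxygen O5. O5 is bonded to the carbonyl carbon C1, and C1 is bonded to a second methylene carbon, C8, which closes back onto C3.

B: What does that make, and where does it go?

A: The reactant is a six-membered lactone. Drawn out, the step is `CN(C)C(=O)[C:4]1=[CH:3][CH2:8][C:1](=O)[O:5][CH2:7]1>>CN(C)C(=O)[C:4]([CH:3]=[CH2:8])=[CH2:7].O=[C:1]=[O:5]`. As drawn, from left to right, this step is a retro-hetero-Diels-Alder loss of carbon dioxide from a 3,6-dihydro-2-pyranone to a diene.

B: Which bonds have to change?

A: C8-C1 breaks and C7-O5 breaks, and no new bond forms between separate atoms. C8-C3 rises to a double bond, C4-C7 rises to a double bond and O5-C1 rises to a double bond, while C3-C4 drops to a single bond. The chain C7, C4, C3, C8 leaves as a diene with the dimethylamide group on C4. C1 leaves with both of its oxygens as carbon dioxide.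

B: Before any number, how high should the climb be, judged from these structures alone?

A: The forecaster reasoned that losing carbon dioxide from this ring would need strong heating. It expected the barrier to lie above that of an ordinary ring-opening and below that of a simple homolysis.

B: And which of the two breaking bonds should move sooner?

A: The forecaster argued that stretching C7-O5 would be helped by allylic delocalization over C7, C4 and C3. It reasoned that O5 could take up carboxylate-like electron density while C1 straightened. The forecaster judged C8-C1 a stronger and less polar bond, so it expected that bond to lag. The forecaster thought that the dimethylamide group on C4 would leave the leading bond unchanged.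

B: One passage, or two with something in between?

A: The forecaster pictured both ruptures in one stage, through a single saddle point with no intermediate. It expected that saddle to sit central, midway between the ring and the separated fragments.

B: Then let us walk the path. What convention applies along it?

A: For the path, unless something else is named, an energy here is an electronic energy at B3LYP-D3(BJ)/def2-SVP in the gas phase, and a barrier is counted from the minimum at the reactant end of the path. Bond orders are Wiberg bond orders in the IAO basis.

B: What is there to look at in the molecule as the climb goes on?

A: The two breaking bonds, one carbon-carbon and one carbon-oxygen, each with its length and its bond order. At 49% of the stretch of the path in which the bonds change the electronic energy at B3LYP-D3(BJ)/def2-SVP in the gas phase is 37.9 kcal/mol above the minimum at the reactant end of the path, with C8-C1 at 1.76 Å (bond order 0.63), C7-O5 at 2.16 Å (0.30).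

B: Where does the saddle itself come?

A: The transition state comes at 51% of the stretch of the path in which the bonds change. On the place of the saddle, the blind forecast that the transition state would be central holds: judged by how far the bond changes have come, the transition state is central.

B: How high is it?

A: The calculation gives a barrier in electronic energy above the minimum at the reactant end of the path at B3LYP-D3(BJ)/def2-SVP in the gas phase that comes to 37.9 kcal/mol. Beside it stands a barrier in electronic energy above the minimum at the reactant end of the path at ωB97M-V/def2-TZVP//B3LYP-D3(BJ)/def2-SVP in the gas phase that comes to 44.0 kcal/mol. The blind forecast of 39.0 kcal/mol for the barrier in electronic energy above the minimum at the reactant end of the path at B3LYP-D3(BJ)/def2-SVP in the gas phase came out 1.1 kcal/mol too high, which counts as a hit.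

B: Do the two bonds change together, or one after the other?

A: At the transition state, C8-C1 is less advanced than C7-O5. C7-O5 reaches half of its change at 39% of the stretch of the path in which the bonds change, and C8-C1 reaches half of its change at 59% of that stretch. The blind forecast that C7-O5 would change before C8-C1 along the path holds: along the path C8-C1 lags behind C7-O5.

B: And the shape of the path as a whole?

A: The forecast that the path would run in one stage holds: along the path the bonds change in one stage.

B: What is there to read beyond the saddle?

A: The same two bonds are the ones to read again. At 73% of the stretch of the path in which the bonds change the electronic energy at B3LYP-D3(BJ)/def2-SVP in the gas phase is 30.0 kcal/mol above the minimum at the reactant end of the path, with C8-C1 at 2.05 Å (bond order 0.27), C7-O5 at 2.34 Å (0.08). At 73% of that stretch the path is not yet at its end: the energy there lies 31.9 kcal/mol above the minimum at the product end of the path. The step has a reaction energy of -1.9 kcal/mol in electronic energy between the minima at the two ends of the path at B3LYP-D3(BJ)/def2-SVP in the gas phase.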